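Which bonds have to be made and broken in this step, `N#C[C:1]1=[C:7](C#N)[C@:5]2(C(F)(F)F)[CH:10]=[CH:8][C@H:4]1[CH2:6][CH2:3]2>>N#C[c:1]1[c:7](C#N)[c:5](C(F)(F)F)[cH:10][cH:8][cH:4]1.[CH2:6]=[CH2:3]`?

The step drawn here, read from left to right, is a retro-Diels-Alder loss of an alkene from a bicyclooctadiene to an arene.

Two bonds break, C5-C3 and C4-C6, and no bond forms between two atoms that are unconnected on the reactant side. That side holds one molecule, `N#C[C:1]1=[C:7](C#N)[C@:5]2(C(F)(F)F)[CH:10]=[CH:8][C@H:4]1[CH2:6][CH2:3]2`, a bicyclic skeleton with C4 and C5 as its bridgeheads. Three bridges of two carbons each span those bridgeheads. The first is C1 and C7, joined by a drawn double bond, and each of these two carbons carries a cyano group. The second is C8 and C10, also joined by a drawn double bond, and each of these carbons carries one hydrogen. The third is C6 and C3, two methylene carbons joined by a single bond, and the two bonds that break are the ones tying this bridge to C4 and C5. At the reacting bridgeheads the drawing shows two different substituents: C5 carries the trifluoromethyl group and C4 carries a hydrogen.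

The product side holds two molecules. The smaller one, `[CH2:6]=[CH2:3]`, is ethene, made of C3 and C6, and in it C6-C3 rises to a double bond. The other, `N#C[c:1]1[cH:4][cH:8][cH:10][c:5](C(F)(F)F)[c:7]1C#N`, is the arene, whose six-membered ring runs through C1, C7, C5, C10, C8 and C4. The drawing of this ring gives C1-C7, C5-C7, C5-C10, C8-C10, C4-C8 and C1-C4 as its six ring bonds, with the trifluoromethyl group on C5 beside the cyano group on C7.

The two reaction energies told here are taken between the separate, relaxed molecules of the two sides, as the product side's energy less the reactant side's; geometries, harmonic frequencies and energies are all computed at B3LYP-D3(BJ)/def2-SVP in the gas phase; the class is one in which one molecule becomes two; 298.15 K, every species an ideal gas at 1 atm.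

This step's reaction energy: 6.1 kcal/mol in electronic energy, -10.8 kcal/mol in free energy; the correction is -16.9 kcal/mol.

By itself the entropy term is -13.9 kcal/mol: each of the two products has translation and rotation of its own, where the one reactant had a single share; the rest of the correction, -3.0 kcal/mol, is zero-point energy and thermal enthalpy.

For the 8,144 computed steps of whatever class in which one molecule becomes two, the largest with 24 non-hydrogen atoms, the middle one of the corrections is -15.1 kcal/mol; four in five stay between -17.1 kcal/mol and -13.3 kcal/mol; so a step of no known class is estimated by its electronic reaction energy less 15.1 kcal/mol, with 2.0 kcal/mol as the margin. That margin comes from the steps counted, most of which lose a small molecule, and does not hold for every class: many steps that split a molecule take off about 18 kcal/mol.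

Within the class, over 149 counted steps, the correction has its median at -16.5 kcal/mol; -17.0 kcal/mol to -15.8 kcal/mol holds four of five; this step's own correction lies inside that range.

For a further step of the class: take 16.5 kcal/mol off its electronic reaction energy to obtain the one in free energy; margin 0.7 kcal/mol, that range's farthest reach from its median; the two margins come from how far the corrections scatter; the error of the level itself is in neither.

Worked on this step, the rule by the count of molecules gives -9.0 kcal/mol; computed: -10.8 kcal/mol; 1.8 kcal/mol apart, inside the count's margin of 2.0 kcal/mol.

Worked with the class's median, 6.1 kcal/mol less 16.5 kcal/mol comes to -10.4 kcal/mol, 0.4 kcal/mol from the computed -10.8 kcal/mol, inside the class's margin of 0.7 kcal/mol; on this step the class's rule is the closer of the two.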